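This molecule is a chain of benzene rings joined end to end by single bonds, two inner rings flanked by two outer rings, and each outer ring carries a methoxy group and a hydroxymethyl group on neighbouring carbons.

`O(C)c1cc(ccc1CO)-c1[c:7]([c:1](-[c:3]2[c:6]([CH3:9])c(cc[cH:10]2)-c2cc(OC)c(CO)cc2)[cH:4]cc1)[CH3:5]`

A student asks: how much energy does it take to carry one inner ring past the other about the bond that joins them? That bond is C3-C1, the moving part, with C3 in one inner ring and C1 in the other. What happens here is a rotation around the bond linking two aromatic rings, through the plane. Read the drawing around that bond. Next to the axis, C6 bears a methyl group, C10 bears a hydrogen, C7 bears a methyl group and C4 bears a hydrogen. Each methyl also has an outer ring on its far side, attached at the next carbon along. OrbMol v2 (a neural network potential) gave both geometries and energies. Before those numbers, hear what a blind forecast made of the drawing.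

The forecaster, given only the drawing and the motion, reasoned that a methyl group on each ring beside the central bond made this a doubly ortho-substituted biaryl, and it judged that the methyl crowding outweighed the small gain in conjugation from flattening, leaving the rings far from coplanar. It saw that the specified flat form paired each methyl with a hydrogen, which made this the easier of the two planar passages, with the methyls on opposite sides instead of meeting each other. Even there it counted two methyl-against-hydrogen clashes at once across the bay regions, and it took them as the main part of the barrier. It thought these clashes were partly relieved by splaying the central bond angles, stretching the central bond, bending the methyls away and puckering the rings, and it allowed that some returning conjugation helped a little. It added a little for the outer aryl rings, which buttressed each methyl and stopped it leaning away freely. It set aside the remote methoxy and hydroxymethyl groups as hardly relevant and summed the remaining terms into a single barrier.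

Now the calculation, starting with the shape. The potential stands in for ωB97M-V in def2-TZVPD. The angle between the two ring planes goes from about 75° in the form it leaves to 1° in the transition state and to about 75° in the form it reaches. On the twist at the start the forecaster named 72°, which is about 3° too narrow. The torsion C6-C3-C1-C7 measures 180° in the transition structure. Next come the two edges of the molecule. At the saddle point C6 faces C4 and C10 faces C7. On the edge where C6 faces C4, the closest contact at the saddle point is H9···H4 at 1.92 Å, and where C10 passes C7, H10···H5 closes to 1.92 Å in the transition state. Two further readings complete the geometry. At the transition state the angle C6-C3-C1 comes to 125°; it is 121° in the form it leaves and 122° in the form it reaches. C3-C1 is 1.49 Å in the form it leaves, 1.51 Å at the saddle point and 1.49 Å in the form it reaches. Gas-phase electronic energy is meant, measured from the starting form. The answer to the question is a climb of 21.5 kcal/mol to the saddle point. The barrier is that of a single starting conformer. The forecast of 16.0 kcal/mol for the barrier was 5.5 kcal/mol too low. The end lies at 0.2 kcal/mol against the start, which counts as level. Only this passage was computed, not the one that brings C6 past C7.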